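A first thought begins with the drawing: `N#CC[S@:9](=[O:2])[S:1][CH2:6]c1ccccc1>>N#CC[S:9][OH:2].c1ccc([CH:6]=[S:1])cc1`. The forecaster pictured the sulfinyl oxygen O2 reaching over to the benzylic hydrogen H6. As drawn, from left to right, this step is a syn elimination of a thiosulfinate over five centres, giving a thiocarbonyl compound and a sulfenic acid. In the drawing, S9 carries O2 and the cyanomethyl group and is bonded to S1, and S1 is bonded to the benzylic carbon C6, which bears the phenyl ring and H6. Three drawn changes are at stake: H6-O2 forms, H6-C6 breaks and S1-S9 breaks. The reacting atoms O2, S9, S1, C6 and H6 form a ring of five atoms at the transition state.

What would a reader of the structures have to weigh before naming a height for the climb? The forecaster reasoned that the S1-S9 bond was weak and long. It reasoned that the cyano group would draw electron density away from S9 and make that end a good leaving group. The forecaster thought that the phenyl ring on C6 would support the developing carbon-sulfur double bond through conjugation. The forecaster argued that the H6-C6 bond was strong and that breaking it would still demand energy. A single figure for the barrier was expected to come from weighing these against each other. And the atoms at the top of the climb? The forecaster assumed that the hydrogen would sit near the midpoint of its transfer. The S1-S9 bond was expected to be stretched a good deal yet still unbroken. The forecaster concluded that with every changing bond partly advanced the transition state should sit centrally.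

Each of those claims now needs a number. The height of the climb comes first, and before it the ground on which it is measured. What follows is electronic energy at ωB97X-D/def2-TZVP on geometries from B3LYP-D3(BJ)/def2-SVP in the gas phase, with each barrier counted from the reactant at its lowest located minimum, wherever nothing else is named. The calculation arrives at a barrier of 29.6 kcal/mol in electronic energy above the reactant at its lowest located minimum at ωB97X-D/def2-TZVP//B3LYP-D3(BJ)/def2-SVP in the gas phase. The blind forecast of 27.0 kcal/mol for the barrier in electronic energy above the reactant at its lowest located minimum at ωB97X-D/def2-TZVP//B3LYP-D3(BJ)/def2-SVP in the gas phase lies 2.6 kcal/mol under the calculated value. How do the two sides of the drawing compare in energy? The computed answer is an 18.1 kcal/mol reaction energy in electronic energy between the separate, relaxed molecules of the two sides at ωB97X-D/def2-TZVP//B3LYP-D3(BJ)/def2-SVP in the gas phase.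

Energy leaves the geometry open, and two of the claims concern geometry. Where does H6 stand at the top of the climb? On the carbon side the optimised structure runs from an H6-C6 distance of 1.10 Å at the reactant end of the path to an H6-C6 distance of 1.34 Å at the transition state. On the oxygen side the same atom ends with an H6-O2 distance of 0.98 Å at the product end of the path, and the saddle point has an H6-O2 distance of 1.26 Å at the transition state. The forecast of 1.30 Å for H6-O2 is 0.04 Å longer than the calculated value and counts as a hit. Then comes the sulfur-sulfur bond, which must break for the two products to part. Along the path it runs from an S1-S9 distance of 2.20 Å at the reactant end of the path to an S1-S9 distance of 2.57 Å at the transition state. The forecast of 2.65 Å for S1-S9 is 0.08 Å longer than the calculated value and counts as a hit.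

Distances still leave a question open, and answering it takes a second measure whose terms must be named. Bond orders are Wiberg bond orders in the IAO basis and charges are IAO charges, at B3LYP-D3(BJ)/def2-SVP. What happens to the charges around the sulfinyl group, where the hydrogen is received? S9 passes from a charge of 0.96 e on S9 at the reactant end of the path to a charge of 0.71 e on S9 at the transition state. O2 passes from a charge of -0.78 e on O2 at the reactant end of the path to a charge of -0.64 e on O2 at the transition state. The travelling atom itself goes from a charge of 0.17 e on H6 at the reactant end of the path to a charge of 0.25 e on H6 at the transition state.

Now the bonds: do they stand at one stage of their change, or does one run on while another waits? The saddle point carries H6-O2 with a bond order of 0.42, H6-C6 with a bond order of 0.45 and S1-S9 with a bond order of 0.41. Beside them stand C6-S1 with a bond order of 1.32 and S9-O2 with a bond order of 1.14. Taken bond by bond, H6-O2 stands at 49% of its change in bond order, H6-C6 stands at 50% of its change in bond order, and S1-S9 stands at 47% of its change in bond order. The three forming and breaking bonds have made 49% of their change in bond order on average, with a synchronicity of 0.98 at the transition state. At the transition state, H6-O2, H6-C6 and S1-S9 are about equally far along. One question is left: where on the path does the saddle point stand? The blind forecast that the transition state would be central holds: the transition state is central.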